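In `C[S@:2](=[O:9])[S:8][CH2:6]c1cccc(C#N)c1>>C[S:2][OH:9].N#Cc1cccc([CH:6]=[S:8])c1`, what becomes of H6-O9, H6-C6 and S8-S2, the three bonds that have to be made or broken, and which molecules stand on each side?

As drawn, from left to right, this step is a syn elimination of a thiosulfinate over five centres, giving a thiocarbonyl compound and a sulfenic acid.

Start on the left with the single reactant, `C[S@:2](=[O:9])[S:8][CH2:6]c1cccc(C#N)c1`. S2 carries a methyl group, a double bond to O9 and a single bond to S8, and it is drawn as a stereocentre. S8 links S2 to C6, a carbon bearing two hydrogens, H6 among them, and a benzene ring. That ring holds a cyano group meta to C6. On the right stand two molecules. The sulfenic acid `C[S:2][OH:9]` holds the methyl group on S2. The thiocarbonyl compound `N#Cc1cccc([CH:6]=[S:8])c1` holds one hydrogen and the cyano-bearing ring on C6. H6 passes from C6 to O9: H6-O9 forms and H6-C6 breaks. S8-S2 breaks, and the two sulfur atoms end up in separate molecules. C6-S8 rises to a double bond, and S2-O9 drops to a single bond. At the transition state H6, C6, S8, S2 and O9 form a ring of five atoms.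

All energies are electronic energies in the gas phase; one set of geometries, optimised at B3LYP-D3(BJ)/def2-SVP, serves both levels; each reaction energy is taken between the separate, relaxed molecules of the two sides. From B3LYP-D3(BJ)/def2-SVP to B3LYP-D3(BJ)/def2-TZVP this step's reaction energy goes from 14.2 kcal/mol to 21.1 kcal/mol, a shift of +6.9 kcal/mol. In this class, with 83 steps counted, the median shift is +7.1 kcal/mol, with eight of ten between +5.6 kcal/mol and +8.2 kcal/mol; this step is among those counted and lies inside that span. As to a further step of the class, the estimate of the reaction energy at B3LYP-D3(BJ)/def2-TZVP is the value at B3LYP-D3(BJ)/def2-SVP plus 7.1 kcal/mol, with a margin of 1.5 kcal/mol, that span's farthest reach from its median; such a margin covers the move from one level to the other and says nothing of the error left at the second. This step by the rule: 14.2 kcal/mol plus 7.1 kcal/mol comes to 21.3 kcal/mol; at B3LYP-D3(BJ)/def2-TZVP the calculation gives 21.1 kcal/mol, a gap of 0.2 kcal/mol, inside the margin.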